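The bonds to account for in `CN(C)C(=O)[C@:5]12[CH:10]=[CH:3][C@H:11]([CH2:9][CH2:1]1)[C:7](C#N)=[C:8]2C#N>>CN(C)C(=O)[c:5]1[cH:10][cH:3][cH:11][c:7](C#N)[c:8]1C#N.[CH2:9]=[CH2:1]` are C5-C1 and C11-C9, which break, and C9-C1, which rises to a double bond. What do the drawn structures say about the atoms around them? C5, C10, C3, C11, C7 and C8 make up a six-membered ring, with the dimethylamide group on C5 and a cyano group on each of C7 and C8. C9 and C1 form a bridge from C11 to C5 across that ring. Cutting both bridge bonds leaves the ring in `CN(C)C(=O)c1cccc(C#N)c1C#N` and sets C9-C1 free as `C=C`. The step drawn here, read from left to right, is a retro-Diels-Alder loss of an alkene from a bicyclooctadiene to an arene.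

Before any barrier for this step can be weighed, a careful reader has to know where the structures came from. The saddle point and the minima on both sides were optimised at B3LYP-D3(BJ)/def2-SVP, and every other level here is a single point on those geometries. Two questions stay open. What barrier does each level give for this one saddle point? And how far does each number stand from the one at the geometry's own level?

Barriers are counted from the reactant at its lowest located minimum; unless something else is named they are given in electronic energy, in the gas phase, at B3LYP-D3(BJ)/def2-SVP. The starting figure for this step is a 29.6 kcal/mol barrier in electronic energy above the reactant at its lowest located minimum at B3LYP-D3(BJ)/def2-SVP in the gas phase. The single point at the next level brings a 33.8 kcal/mol barrier in electronic energy above the reactant at its lowest located minimum at PBE0-D3(BJ)/def2-TZVP//B3LYP-D3(BJ)/def2-SVP in the gas phase. The remaining single point brings a 36.2 kcal/mol barrier in electronic energy above the reactant at its lowest located minimum at ωB97M-V/def2-TZVP//B3LYP-D3(BJ)/def2-SVP in the gas phase.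

What, then, of the two ends of the step, with the bicyclic reactant on one side and the two product molecules on the other? The calculation starts here from a reaction energy in electronic energy between the separate, relaxed molecules of the two sides at B3LYP-D3(BJ)/def2-SVP in the gas phase that comes to 2.5 kcal/mol. Next comes a reaction energy in electronic energy between the separate, relaxed molecules of the two sides at PBE0-D3(BJ)/def2-TZVP//B3LYP-D3(BJ)/def2-SVP in the gas phase that comes to 7.2 kcal/mol. The last entry for this step is a reaction energy in electronic energy between the separate, relaxed molecules of the two sides at ωB97M-V/def2-TZVP//B3LYP-D3(BJ)/def2-SVP in the gas phase that comes to 5.7 kcal/mol.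

How large is the gap in the barrier, taken one level at a time? Set against B3LYP-D3(BJ)/def2-SVP, PBE0-D3(BJ)/def2-TZVP//B3LYP-D3(BJ)/def2-SVP raises the barrier, counted from the reactant at its lowest located minimum, by 4.2 kcal/mol, both in electronic energy in the gas phase. For the remaining level, set against B3LYP-D3(BJ)/def2-SVP, ωB97M-V/def2-TZVP//B3LYP-D3(BJ)/def2-SVP raises the barrier, counted from the reactant at its lowest located minimum, by 6.5 kcal/mol, both in electronic energy in the gas phase.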